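What can I read off this step, and what can I carry over to a further step of its kind?

Start with the drawing, `[CH:3]#[N+:7][S-:8].CC[CH:5]=[C:2](C)C>>CC[C@H:5]1[CH:3]=[N:7][S:8][C:2]1(C)C`, and with what sits on the reacting atoms. C3 bears a single hydrogen, C5 a hydrogen and an ethyl group, and C2 two methyl groups, while S8 bears a formal negative charge and N7, next to it, a formal positive one.

The step drawn here, read from left to right, is a 1,3-dipolar cycloaddition of a nitrile sulfide to an alkene.

On the left stand two separate molecules. In the nitrile sulfide, C3 is joined to N7 by a triple bond. In the alkene, C5 and C2 share a double bond. On the right stands one molecule, a five-membered ring with one nitrogen and one sulfur in it and no formal charges. The new bonds are C3-C5 and S8-C2, and no bond breaks. C5-C2 drops to a single bond, and C3-N7 is a double bond on the product side. C5 is drawn as a stereocentre with one configuration.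

All energies are electronic energies in the gas phase; both levels are run on one set of geometries, from B3LYP-D3(BJ)/def2-SVP; a reaction energy is the difference between the separate, relaxed molecules of the two sides. The reaction energy of this step is -45.0 kcal/mol at B3LYP-D3(BJ)/def2-SVP, -41.8 kcal/mol at B3LYP-D3(BJ)/def2-TZVP: the reaction energy shifts by +3.2 kcal/mol. For this class (792 counted steps), the median shift is +3.6 kcal/mol and eight of ten fall between +2.7 kcal/mol and +4.7 kcal/mol; among those counted, this step lies inside that span. For a further step in this class, its reaction energy at B3LYP-D3(BJ)/def2-SVP plus 3.6 kcal/mol stands for the one at B3LYP-D3(BJ)/def2-TZVP, give or take 1.1 kcal/mol, as far as that span reaches from the median; the margin tells how well the one level can stand in for the other in this class, not how accurate either is. Worked on this step, -45.0 kcal/mol plus 3.6 kcal/mol makes -41.4 kcal/mol; the value computed at B3LYP-D3(BJ)/def2-TZVP is -41.8 kcal/mol; 0.4 kcal/mol apart, inside the margin. B3LYP-D3(BJ)/def2-TZVP puts this step's reaction energy too high: on the same geometries ωB97M-V/def2-TZVP gives -52.3 kcal/mol.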